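The forecaster judged the electronic match of the two structures to be unusually good. The step as drawn is `CSc1ccc([N:4]=[N+:6]=[N-:8])cc1.N#C[C:2](C#N)=[CH2:9]>>CSc1ccc([N:4]2[N:6]=[N:8][CH2:9][C:2]2(C#N)C#N)cc1`. The step drawn here, read from left to right, is a 1,3-dipolar cycloaddition of an azide to an alkene. Partner A is `CSc1ccc([N:4]=[N+:6]=[N-:8])cc1`, which bears N4, N6 and N8, and partner B is `[CH2:9]=[C:2](C#N)C#N`, which bears C2 and C9. N4 carries the aromatic ring, with the methylthio group para to it, both cyano groups stand on C2, and C9 is a methylene end. The new bonds are N4-C2 and N8-C9, and they close a five-membered ring in the product. In the drawn product, N4-N6 drops to a single bond and C2-C9 drops to a single bond.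

The forecaster reasoned that the methylthio group would feed electron density through the ring onto the azide. It reasoned that the two cyano groups would make partner B a very strong acceptor. The largest lobe of the empty orbital of partner B should sit on C9. The forecaster expected partner A to donate into partner B, with the first real contact between N8 and C9. Attack at C9 should push electron density onto C2, and the two cyano groups should stabilise it there. The forecaster pictured N8-C9 as already on its way to a bond and N4-C2 as still long. It reasoned that a small orbital gap would keep the electronic barrier low. It expected the entropy cost of bringing two molecules together to add to that in free energy. With a low electronic barrier and an exothermic ring closure, the transition state should lie early on the path.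

The calculation starts with the geometry of the path. The path has a single stage, and its saddle point has a single imaginary frequency of 427i cm-1. The optimised structure shows an N8-C9 distance of 1.88 Å at the transition state. The forecast of 2.05 Å for N8-C9 was 0.17 Å too long. The other contact shows an N4-C2 distance of 2.37 Å. The forecast of 2.55 Å for N4-C2 was 0.18 Å too long. For comparison, the ring carries an N4-C2 distance of 1.47 Å at the product end of the path and an N8-C9 distance of 1.47 Å.

The height of the step comes next. What follows is free energy (low modes after Grimme, 1 atm) at ωB97M-V/def2-TZVP on geometries from B3LYP-D3(BJ)/def2-SVP in the gas phase wherever nothing else is named, with each barrier counted from the separated molecules. Across the whole step the calculation gives a reaction energy in free energy (low modes after Grimme, 1 atm) between the separate, relaxed molecules of the two sides at ωB97M-V/def2-TZVP//B3LYP-D3(BJ)/def2-SVP in the gas phase that comes to -3.7 kcal/mol. One check concerns the medium. Going from the gas phase to the SMD (solvation model based on density) continuum model of acetonitrile at B3LYP-D3(BJ)/def2-SVP, in electronic energy, moves the barrier, counted from the separated molecules, by 0.4 kcal/mol, which counts as about the same. The choice of method is the other check. The barrier in free energy (low modes after Grimme, 1 atm) above the separated molecules in the gas phase, always with the saddle point and the minima on both sides as optimised at B3LYP-D3(BJ)/def2-SVP, comes to 23.3 kcal/mol at B3LYP-D3(BJ)/def2-SVP, 30.3 kcal/mol at B3LYP/6-31G(d), 21.8 kcal/mol at B3LYP-D3(BJ)/6-31G(d), 26.7 kcal/mol at B3LYP-D3(BJ)/def2-TZVP and 31.1 kcal/mol at ωB97M-V/def2-TZVP. The blind forecast of 21.0 kcal/mol for the barrier in free energy (low modes after Grimme, 1 atm) above the separated molecules at ωB97M-V/def2-TZVP//B3LYP-D3(BJ)/def2-SVP in the gas phase was 10.1 kcal/mol too low.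

The remaining question is how far the bonds have come at the saddle point. The charges are IAO charges and the bond orders are of Wiberg's kind, in the IAO basis, at B3LYP-D3(BJ)/def2-SVP. The two forming bonds have a bond order of 0.20 for N4-C2 at the transition state and a bond order of 0.52 for N8-C9. The bonds of the azide chain and of the alkene stand at a bond order of 1.45 for N4-N6, a bond order of 2.02 for N6-N8 and a bond order of 1.34 for C2-C9. In terms of progress, N4-C2 has covered 21% of the way to its product bond order, and N8-C9 has covered 51% of the way to its product bond order. On average the two forming bonds stand at 36% of their change in bond order. The blind forecast that the transition state would be early holds: the saddle point is early.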